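`CO/[CH:4]=[CH:1]/[CH:5]=[CH2:9].C[C:8](c1ccccc1)=[S:6]>>CO[C@H:4]1[CH:1]=[CH:5][CH2:9][C@:8](C)(c2ccccc2)[S:6]1`

`CO/[CH:4]=[CH:1]/[CH:5]=[CH2:9].C[C:8](C1CC1)=[S:6]>>CO[C@@H:4]1[CH:1]=[CH:5][CH2:9][C@@:8](C)(C2CC2)[S:6]1`

The two reactions drawn here belong to one class: read from left to right, each is a hetero-Diels-Alder reaction of a diene with a thiocarbonyl compound.

The single change between the two structures is the group on C8: a phenyl group in the phenyl member, a cyclopropyl group in the cyclopropyl member. The diene is the same in both members. It is a chain of four carbons, C4, C1, C5 and C9, drawn with double bonds between C4 and C1 and between C5 and C9, and with a single bond between C1 and C5. A methoxy group stands on C4, and C9 is a methylene end. The partner is a thiocarbonyl compound in which C8 is double-bonded to the sulfur atom S6 and carries a methyl group beside the varied group.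

In both members, two bonds form: C9-C8 forms between the methylene end of the diene and the thiocarbonyl carbon, and C4-S6 forms between the methoxy-bearing end of the diene and sulfur. C1-C4 drops to a single bond, C9-C5 drops to a single bond, and C8-S6 drops to a single bond. C5-C1 rises to a double bond. The varied group stands directly on C8, an atom that gains a bond in the reaction. Each product is a ring of six atoms, S6, C4, C1, C5, C9 and C8, with one double bond in the ring, C5-C1. C4 carries the methoxy group, C8 carries the methyl group and the varied group, and both atoms are drawn as stereocentres.

A gap is called only where it is larger than 1.0 kcal/mol; the energies at both levels rest on the geometries optimised at B3LYP-D3(BJ)/def2-SVP; either member's barrier starts from the separated molecules; electronic energy and the gas phase apply to every barrier here.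

At B3LYP/def2-SVP, the phenyl member has a barrier of 17.8 kcal/mol and the cyclopropyl member one of 18.4 kcal/mol, a gap of 0.6 kcal/mol: too close to call.

The barriers at B3LYP-D3(BJ)/def2-SVP are 6.0 kcal/mol for the phenyl member and 7.1 kcal/mol for the cyclopropyl member: the phenyl member has the lower barrier, by 1.1 kcal/mol.

Between B3LYP/def2-SVP and B3LYP-D3(BJ)/def2-SVP the two barriers move by -11.8 kcal/mol (the phenyl member) and -11.3 kcal/mol (the cyclopropyl member); taken as the cyclopropyl member's barrier less the phenyl member's, the gap is +0.6 kcal/mol at B3LYP/def2-SVP and +1.1 kcal/mol at B3LYP-D3(BJ)/def2-SVP, a move of 0.5 kcal/mol.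

Over 80 counted pairs, made of 107 reactions of this class, by size, the median move is 11.7 kcal/mol for a barrier and 0.5 kcal/mol for a gap, and eight gaps of ten move by 1.2 kcal/mol or less; taken over the 46 pairs whose gap is called at B3LYP/def2-SVP: the same order at B3LYP-D3(BJ)/def2-SVP in 38, the other order in 1, too close to call in 7; this pair is one of those counted.

When a further pair of the class is taken up, the gap at B3LYP-D3(BJ)/def2-SVP is usually found within 1.2 kcal/mol of the gap at B3LYP/def2-SVP; against a gap's 0.5 kcal/mol, a barrier's own median move is 11.7 kcal/mol: twice as much or more; the 1.2 kcal/mol comes from the spread of the gaps' moves and says nothing of the error of either level.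

This pair's own move of the gap, 0.5 kcal/mol, lies within the 1.2 kcal/mol that covers eight cases of ten; the order of the two is too close to call at B3LYP/def2-SVP and called at B3LYP-D3(BJ)/def2-SVP, with the phenyl member the lower.

How often such an estimate holds was counted on some computed cases of the class; for further cases it may hold less often.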